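On seeing `C(C#CC#C[C:1]#[CH:2])#C/C=C/C=C/[C@@H](C)O.C([N:8]=[N+:5]=[N-:6])c1ccc(cc1)F>>c1c(ccc(C[n:8]2[cH:2][c:1](C#CC#CC#C/C=C/C=C/[C@H](O)C)[n:6][n:5]2)c1)F`, the forecaster thought of the long conjugated chain at the alkyne as the feature to reason from. In kind, the step is a cycloaddition of an azide to a terminal alkyne that gives the 1,4-triazole. In the substrate, C1 and C2 are the two carbons of the terminal alkyne: C2 bears the hydrogen, and C1 carries a chain of three further triple bonds and two double bonds that ends in a secondary alcohol. In the fluorobenzyl azide, N8 bears the fluorobenzyl group, N5 is the central nitrogen and N6 is the terminal one. C2-N8 and C1-N6 form, and the product is a triazole with the fluorobenzyl group on N8 and the chain on C1.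

The forecaster had the drawings, the changing bonds, the method and what was asked, and no number. The forecaster reasoned that both partners must distort, the azide above all by bending. It argued that the chain should lower the empty orbital of the alkyne and make the terminal alkyne a better acceptor. The chain was also expected to stabilise developing charge and the bending at C1. The fluorobenzyl group was expected to behave much like a simple alkyl group, with a small inductive withdrawal. Weak dispersion attraction at the saddle point should also help a little. The forecaster concluded that the barrier should sit somewhat below that of a simple alkyl alkyne.

For the geometry, the forecaster reasoned that C2 would be the electrophilic end of the polarised alkyne, because attack there would push density onto C1. It also reasoned that the substituted nitrogen N8 would be the more nucleophilic end of the azide. The forecaster expected C2-N8 to be somewhat more advanced. C1-N6 should be slightly less advanced, since C1 is substituted and carries the conjugating chain.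

The neural network potential OrbMol v2 yielded both geometries and energies. The potential approximates ωB97M-V/def2-TZVPD. Geometries and energies both carry a correction from a small network trained on related steps at the potential's target DFT level. Values are gas-phase electronic energy, counted from the separate molecules. GFN2-xTB supplied the Wiberg bond orders and the charges.

The reactants face an activation barrier of 17.8 kcal/mol; the blind forecast of 17.0 kcal/mol for the barrier ended up 0.8 kcal/mol too low. The two sides of the step differ by an energy of reaction of -72.4 kcal/mol, between the separate, relaxed molecules of both sides. One starting conformer lies behind the barrier.

The saddle point has the two new contacts as C2-N8 with a bond order of 0.30 in the transition structure and C1-N6 with a bond order of 0.21. Within the alkyne unit stands C2-C1 with a bond order of 2.41, and within the azide unit stand N8-N5 with a bond order of 1.45 and N5-N6 with a bond order of 2.13. The product contains C2-N8 measuring 1.34 Å at the product end and C1-N6 measuring 1.37 Å in the path's last minimum. The distances at the transition state complete the picture, with C2-N8 of length 2.03 Å at the saddle point; the guess of 2.10 Å for C2-N8 lay 0.07 Å too long. The second new bond shows a C1-N6 length of 2.28 Å at the saddle; the forecast of 2.20 Å for C1-N6 proved 0.08 Å too short.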